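`c1ccc(Oc2cccc[c:2]2[N+:7]#[C-:3])cc1`

The bond to make is C2-C3 and the bond to break is C2-N7, in the reaction as drawn: `c1ccc(Oc2cccc[c:2]2[N+:7]#[C-:3])cc1>>c1ccc(Oc2cccc[c:2]2[C:3]#[N:7])cc1`. The step drawn here, read from left to right, is a rearrangement of an isocyanide to a nitrile.

What is the starting molecule? It is an ether: one oxygen atom links two benzene rings. One ring is a plain phenyl group with five ring hydrogens. The other ring has four ring hydrogens and two substituents on adjacent ring carbons: the ether oxygen on one, and the isocyano group on the other, which is C2.

Which atoms take part? There are three: C2, N7 and C3. C2 is a ring carbon, bound to the isocyano group through N7. N7 stands between C2 and C3, bears the formal positive charge and is joined to C3 by a triple bond. C3 is the terminal atom of the group and bears the formal negative charge.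

What sits at these atoms beyond that? One ring neighbour of C2 is the carbon that bears the ether oxygen, and the other is a ring carbon that bears hydrogen. Neither N7 nor C3 carries any further group.

Which bonds change? One molecule is involved, and reactant and product hold the same atoms. C2-N7 breaks and C2-C3 forms, so C2 stays in its ring and exchanges one neighbour for the other. The two rings and the ether link stay as drawn.

What is new in the product? The ring carbon C2 now bears C3, C3 bears N7 through a triple bond, N7 is the terminal atom, and both formal charges are gone: a cyano group stands beside the ether oxygen.

Counted from the reactant at its lowest located minimum; in this class one molecule passes through the saddle point; all at B3LYP-D3(BJ)/def2-SVP in the gas phase, the geometries and harmonic frequencies too. Vibrations keep half a quantum each even at absolute zero: the zero-point energy; its change on the way to the saddle point goes into the barrier. 41.0 kcal/mol in electronic energy, 39.5 kcal/mol with zero-point energy: a correction of -1.5 kcal/mol. 192 reactions of the class are counted: their median correction is -1.6 kcal/mol, and four of five run from -1.8 kcal/mol to -1.6 kcal/mol. For a further reaction of the class: its electronic barrier less 1.6 kcal/mol, margin 0.2 kcal/mol: enough in at least four of five counted reactions. Here: 41.0 kcal/mol less 1.6 kcal/mol leaves 39.4 kcal/mol, against 39.5 kcal/mol computed: 0.1 kcal/mol apart, inside the margin.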